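Student: Which bonds have to be made and which broken in `CN=[C:9]=[N:1]C.COC(OC)[C:6](=[O:8])[OH:4]>>C/N=[C:9](/[NH:1]C)[O:8][C:6](C(OC)OC)=[O:4]`?

Tutor: N1-H4 and C9-O8 have to be made, and O4-H4 has to be broken. The step drawn here, read from left to right, is an addition of a carboxylic acid to a carbodiimide over a ring of six, giving the O-acylisourea. Take the left side one molecule at a time. The carbodiimide is `CN=[C:9]=[N:1]C`. C9 is its central carbon, N1 is the nitrogen that takes up H4, and a methyl group sits on N1. The other nitrogen on C9 also bears a methyl group. The carboxylic acid is `COC(OC)[C:6](=[O:8])[OH:4]`. In its carboxyl group, centred on C6, O8 is the carbonyl oxygen and O4 is the hydroxyl oxygen that carries H4. The carbon attached to C6 bears two methoxy groups and one hydrogen. The right side is one molecule, `C/N=[C:9](/[NH:1]C)[O:8][C:6](=[O:4])C(OC)OC`. H4 has left O4 and stands on N1 as the new bond N1-H4. The new bond C9-O8 joins the central carbon of the carbodiimide to the former carbonyl oxygen of the acid. N1-C9 drops to a single bond. O8-C6 drops to a single bond, and C6-O4 rises to a double bond. O4 is the carbonyl oxygen of the product, and O8 is the oxygen between C6 and C9.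

In this class two molecules become one; both reaction energies are differences between the separate, relaxed molecules of the two sides, product side less reactant side; everything here is at B3LYP-D3(BJ)/def2-SVP in the gas phase, the geometries and harmonic frequencies too. A correction of +2.9 kcal/mol leads from this step's reaction energy of -21.2 kcal/mol in electronic energy to -18.3 kcal/mol with zero-point energy. Every vibration keeps some energy even at absolute zero, its zero-point energy; where two molecules join, part of their translation and rotation turns into new vibrations, which add to the product side's zero-point energy. Class aside, over 22,029 computed steps in which two molecules become one, none larger than 28 non-hydrogen atoms, +4.5 kcal/mol is the median correction, and from +3.4 kcal/mol to +5.6 kcal/mol lie four in five; without a class to go by, the estimate is the electronic reaction energy plus 4.5 kcal/mol, give or take 1.1 kcal/mol. That count is mostly of cycloadditions, though, and a whole class of any kind can lie outside its margin. Among 49 counted steps of this class the median correction is +2.6 kcal/mol; +2.4 kcal/mol to +2.9 kcal/mol holds four in five; the step told here stands at the upper end of that range. To estimate the reaction energy with zero-point energy of a further step of this class, add 2.6 kcal/mol to its electronic reaction energy and allow 0.3 kcal/mol, that range's farthest reach from its median; what the margin covers is the correction's spread, not the error of a reaction energy. For this step the count of molecules alone leads to -16.7 kcal/mol, the calculation to -18.3 kcal/mol: a gap of 1.6 kcal/mol, outside the count's margin of 1.1 kcal/mol. With the class known, -21.2 kcal/mol plus 2.6 kcal/mol comes to -18.6 kcal/mol, which leaves 0.3 kcal/mol to the computed -18.3 kcal/mol, inside the class's margin of 0.3 kcal/mol; of the two the class's rule lands nearer.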